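`C/[N:7]=[C:1](N)\[C:9](N)=[N:8]/C`

A: Begin with the bonds. N8-N7 forms, and that is the one new bond. C1-N7 drops to a single bond, C9-N8 drops to a single bond, and C9-C1 rises to a double bond. Nothing breaks.

B: Show me the reactant with its labels.

A: It is `C/[N:7]=[C:1](N)\[C:9](N)=[N:8]/C`. C1 and C9 are joined to each other, each bears an amino group, and each is doubly bonded to a nitrogen atom that bears a methyl group. N7 stands on C1, N8 on C9.

B: So the chain runs N7, C1, C9, N8, and the two ends of it have to meet.

A: Yes. The product is `C[n:7]1[n:8](C)[c:9](N)[c:1]1N`, a ring of four atoms as drawn, with both methyl groups still on nitrogen and both amino groups still on carbon.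

B: And at the saddle point?

A: There the reacting atoms form a ring of four atoms: N7, C1, C9 and N8.

B: Where do the geometries come from?

A: The saddle point and the minima on both sides of it were optimised at B3LYP-D3(BJ)/def2-SVP. Every other level is a single point on those geometries.

B: Then two things are open. How high is the barrier, and by how much does the number differ from one level to another? Give me your convention before any energy.

A: Here it is: unless something else is named, an energy here is an electronic energy at B3LYP-D3(BJ)/def2-SVP in the gas phase, and a barrier is counted from the minimum at the reactant end of the path.

B: Shifts before barriers, please. What does leaving out the D3(BJ) term do, with the basis set kept?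

A: In the calculation, going from B3LYP-D3(BJ)/def2-SVP to B3LYP/def2-SVP//B3LYP-D3(BJ)/def2-SVP, in electronic energy in the gas phase, moves the barrier, counted from the minimum at the reactant end of the path, by 0.5 kcal/mol, which counts as about the same.

B: Next the two levels with the other basis set.

A: For one of them, going from B3LYP-D3(BJ)/def2-SVP to M06-2X/def2-TZVP//B3LYP-D3(BJ)/def2-SVP, in electronic energy in the gas phase, raises the barrier, counted from the minimum at the reactant end of the path, by 5.5 kcal/mol.

B: And the remaining one?

A: There, going from B3LYP-D3(BJ)/def2-SVP to ωB97M-V/def2-TZVP//B3LYP-D3(BJ)/def2-SVP, in electronic energy in the gas phase, raises the barrier, counted from the minimum at the reactant end of the path, by 3.0 kcal/mol.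

B: Now the barriers themselves, in the same order of levels.

A: Computed for this ring closure, on the geometries optimised at B3LYP-D3(BJ)/def2-SVP, the saddle point's and those of the minima on both sides, the barrier in electronic energy above the minimum at the reactant end of the path in the gas phase comes to 83.1 kcal/mol at B3LYP-D3(BJ)/def2-SVP, 82.6 kcal/mol at B3LYP/def2-SVP, 88.6 kcal/mol at M06-2X/def2-TZVP and 86.2 kcal/mol at ωB97M-V/def2-TZVP.

B: What about the other end of the path? How does the four-membered ring stand in energy against the open chain?

A: At the geometry's own level the calculation finds a reaction energy of 50.5 kcal/mol in electronic energy between the minima at the two ends of the path at B3LYP-D3(BJ)/def2-SVP in the gas phase.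

B: With the D3(BJ) term left out?

A: That single point yields a reaction energy of 49.2 kcal/mol in electronic energy between the minima at the two ends of the path at B3LYP/def2-SVP//B3LYP-D3(BJ)/def2-SVP in the gas phase.

B: And the last two levels?

A: One of them has a reaction energy of 48.9 kcal/mol in electronic energy between the minima at the two ends of the path at M06-2X/def2-TZVP//B3LYP-D3(BJ)/def2-SVP in the gas phase.

B: The other?

A: It comes out with a reaction energy of 48.2 kcal/mol in electronic energy between the minima at the two ends of the path at ωB97M-V/def2-TZVP//B3LYP-D3(BJ)/def2-SVP in the gas phase.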